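Both reactions start from the same six-membered ring with a chlorine on it, `O=c1occcc1Cl`, and both join it to a terminal alkyne. The tert-butyl member, with its atoms labelled, runs as `O=c1o[cH:5][cH:1][cH:6][c:7]1Cl.CC(C)(C)[C:9]#[CH:3]>>CC(C)(C)[C:9]1=[CH:3][C@@:7]2(Cl)C(=O)O[C@@H:5]1[CH:1]=[CH:6]2`. In the ring, C7 carries the chlorine and stands next to the carbonyl carbon, while C5 is bonded to the ring oxygen and carries a hydrogen. The alkyne offers C3, its end carbon with a hydrogen, and C9, its inner carbon. In both reactions C7-C3 forms and C5-C9 forms, in the same step. The chlorine stays on C7 in the product, and the carbonyl carbon and the ring oxygen stay bonded to one another.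

What differs, and where does it sit? Only the group on C9 differs: tert-butyl in `[CH:3]#[C:9]C(C)(C)C`, 2-pyridyl in `[CH:3]#[C:9]c1ccccn1`. The changed group sits directly on a reacting atom, C9, the atom that gains the bond to C5. C3, the other alkyne carbon, stands next to that atom.

Does the swap of groups alter the barrier, and by how much? What follows is electronic energy at ωB97M-V/def2-TZVP on geometries from B3LYP-D3(BJ)/def2-SVP in the gas phase wherever nothing else is named, with each barrier counted from the separated molecules. From the tert-butyl member to the 2-pyridyl member the barrier in electronic energy above the separated molecules at ωB97M-V/def2-TZVP//B3LYP-D3(BJ)/def2-SVP in the gas phase goes down by 3.6 kcal/mol, from 22.3 kcal/mol to 18.7 kcal/mol.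

What do the two transition states look like? The group stands on C9. The bond to ask about next is C5-C9. How long is it at the saddle point in each member? C5-C9 at the transition state of the 2-pyridyl member, 2.15 Å, is shorter than that bond at the transition state of the tert-butyl member, 2.20 Å.

The other new bond is C7-C3, on the alkyne carbon with no group. By bond order is meant the Wiberg bond order in the IAO basis, at B3LYP-D3(BJ)/def2-SVP. How long is C7-C3 in each member, and what share of its change in bond order has each new bond made? The two members are about the same in the C7-C3 distance, the share of its change in bond order that C7-C3 has made and the share of its change in bond order that C5-C9 has made, all at the transition state.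

Within one member, how do the two new bonds stand against each other? C5-C9 at the transition state of the tert-butyl member, 2.20 Å, is shorter than C7-C3, 2.25 Å, and C5-C9 and C7-C3 are about equally far along at the transition state of the tert-butyl member. For the other group, C5-C9 at the transition state of the 2-pyridyl member, 2.15 Å, is shorter than C7-C3, 2.27 Å.

Where on the path do the two saddle points lie? The transition state is early in both members.

Where does each reaction end? Both end in a bicyclic product, `CC(C)(C)[C:9]1=[CH:3][C@:7]2(Cl)[CH:6]=[CH:1][C@H:5]1OC2=O` for the tert-butyl member and `O=C1O[C@H:5]2[CH:1]=[CH:6][C@:7]1(Cl)[CH:3]=[C:9]2c1ccccn1` for the 2-pyridyl member, with C3 and C9 still joined by a double bond. The reaction energy in electronic energy between the separate, relaxed molecules of the two sides at ωB97M-V/def2-TZVP//B3LYP-D3(BJ)/def2-SVP in the gas phase for the 2-pyridyl member, -42.6 kcal/mol, is lower than that for the tert-butyl member, -39.2 kcal/mol.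

What about the barriers computed at the level used for the geometries? The barrier in electronic energy above the separated molecules at B3LYP-D3(BJ)/def2-SVP in the gas phase for the 2-pyridyl member, 14.0 kcal/mol, is lower than that for the tert-butyl member, 18.2 kcal/mol.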